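What the forecaster could see was a pair of drawn structures, the list of bonds that change, and the level and medium at which the question was posed. What it could not see was any energy, any distance or any bond order of the calculated path. The case is the reaction `C/[N+:4]([CH2-:1])=[CH:5]/C#N.CO[C:9](C)=[CH2:8]>>CO[C@@:9]1(C)[C@@H:5](C#N)[N:4](C)[CH2:1][CH2:8]1`, and partner A is `[CH2-:1]/[N+:4](C)=[CH:5]\C#N`, which bears C1, N4 and C5, and partner B is `[CH2:8]=[C:9](C)OC`, which bears C8 and C9. As drawn, partner A carries a formally negative methylene carbon C1, a formally positive nitrogen N4 with a methyl group, and a carbon C5 that bears the cyano group. Partner B is an alkene whose carbon C8 is an unsubstituted methylene end, while C9 carries a methoxy group and a methyl group. In the product the new bonds C1-C8 and C5-C9 close a five-membered ring that contains the nitrogen.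

The forecaster reasoned that the electron density of partner B would sit on the unsubstituted end of its double bond. It reasoned that the cyano group would drain density from the three-atom unit of partner A, and that the acceptor character would be greatest at the carbon remote from that group. The strongest bonding contact at the saddle point was therefore expected between these two methylene carbons, and the forecaster expected a correspondingly short distance there. The other contact would join the cyano-bearing carbon to a fully substituted, oxygen-bearing carbon, and the forecaster expected this bond to trail and to be clearly the longer of the two. On the barrier, the forecaster argued that the dipole would be reactive despite its cyano group and that the frontier orbital gap between the partners should be small. It therefore expected an easy climb from the encounter complex. With one bond pictured as fairly formed and the other as still open, the forecaster judged that the transition state would be central.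

The geometry comes before the energy. The optimised saddle point, of endo shape, shows a C1-C8 distance of 2.20 Å at the transition state. Endo and exo go by the alkene's methyl group here, and not by its ether group. On this distance, the forecast of 2.18 Å for C1-C8 was 0.02 Å too short, which counts as a hit. At the end of the path the same pair of atoms reaches a C1-C8 distance of 1.54 Å at the product end of the path. The second contact is the one to the substituted carbon of partner B, and here the saddle point has a C5-C9 distance of 2.82 Å at the transition state. The forecast of 2.55 Å for C5-C9 was 0.27 Å too short. In the ring as finally closed, the calculation finds a C5-C9 distance of 1.60 Å at the product end of the path.

Distances alone do not say how much bonding is present, and a second measure is needed; by bond order is meant the Wiberg bond order in the IAO basis, by charge the IAO charge, at B3LYP-D3(BJ)/def2-SVP. In these terms, the bond order of C5-C9 at the transition state, 0.16, is smaller than that of C1-C8, 0.36. The double bond of partner B appears as C9-C8 with a bond order of 1.51 at the transition state, and the ylide bond as C1-N4 with a bond order of 1.36. As for the sequence over the whole path, along the path C5-C9 lags behind C1-C8, and the path has a single stage. The exchange of charge between the two molecules can be read from the same analysis: partner A has taken up 0.07 e of charge at the transition state.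

For the energies a convention has to be fixed: barriers are counted from the complex of the two partners; unless something else is named they are given in electronic energy, in the gas phase, at ωB97M-V/def2-TZVP//B3LYP-D3(BJ)/def2-SVP. The whole step is computed with a reaction energy of -48.5 kcal/mol in electronic energy between the minima at the two ends of the path at ωB97M-V/def2-TZVP//B3LYP-D3(BJ)/def2-SVP in the gas phase. The climb to the saddle point comes out as a barrier of 13.1 kcal/mol in electronic energy above the complex of the two partners at ωB97M-V/def2-TZVP//B3LYP-D3(BJ)/def2-SVP in the gas phase. Regarding this height, the blind forecast of 12.0 kcal/mol for the barrier in electronic energy above the complex of the two partners at ωB97M-V/def2-TZVP//B3LYP-D3(BJ)/def2-SVP in the gas phase was 1.1 kcal/mol too low, which counts as a hit.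

There remains the question of where along the change in bonding the saddle point lies. Taken bond by bond, C1-C8 stands at 36% of its change in bond order at the transition state, and C5-C9 stands at 18% of its change in bond order. Over both, on average the two forming bonds stand at 27% of their change in bond order. As to the position, the blind forecast that the transition state would be central does not hold: the transition state is early.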